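What happens to the bonds in `[CH3:6][OH:1].COC[C:2](c1ccc(F)cc1)=[O:7]>>[CH2:6]=[O:1].COC[C@H:2](c1ccc(F)cc1)[OH:7]`, and what barrier does this step have among the steps of its class?

As drawn, from left to right, this step is an uncatalysed transfer of two hydrogens from an alcohol to a carbonyl group.

H6-C2 and H1-O7 have to be made, and H6-C6 and O1-H1 have to be broken. The alcohol is methanol, `[CH3:6][OH:1]`: C6 carries three hydrogens, H6 among them, and is bonded to O1, which carries H1. The other reactant is a ketone, `COC[C:2](=[O:7])c1ccc(F)cc1`. Its carbonyl carbon C2 is double-bonded to O7 and carries two carbon groups. One is a methoxymethyl group, a methylene unit joined to the oxygen of a methoxy group. The other is a phenyl ring with a fluorine opposite the point of attachment. In the ketone, C2 and O7 carry no hydrogen.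

Each hydrogen stays on the same element from one side of the reaction to the other: H6 is bonded to carbon on both sides, and H1 is bonded to oxygen on both sides. At the methanol end, H6-C6 breaks, O1-H1 breaks, and C6-O1 rises to a double bond. At the ketone end, H6-C2 forms, H1-O7 forms, and C2-O7 drops to a single bond. No carbon-carbon bond forms or breaks, and the methoxy group and the fluorinated ring stay as drawn. The products are formaldehyde, `[CH2:6]=[O:1]`, in which C6 bears two hydrogens, and the alcohol `COC[C@@H:2]([OH:7])c1ccc(F)cc1`, in which C2 now bears the former H6 and the hydroxyl group of O7 and the former H1. This carbon is a stereocentre, drawn as one of its two mirror-image forms.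

Both barriers are electronic energies in the gas phase, counted from the separated molecules, on geometries from B3LYP-D3(BJ)/def2-SVP. At B3LYP-D3(BJ)/def2-SVP this step's barrier is 22.9 kcal/mol, at B3LYP-D3(BJ)/def2-TZVP 28.2 kcal/mol: a move by +5.3 kcal/mol. In its class, 38 steps computed alike, the same change comes to +5.4 kcal/mol in the median and to between +4.4 kcal/mol and +6.1 kcal/mol in eight of ten: this step lies inside that span. Add the class's median to a barrier at B3LYP-D3(BJ)/def2-SVP: in eight of ten or more of these steps the sum lay within 1.0 kcal/mol of the barrier at B3LYP-D3(BJ)/def2-TZVP; on a next step of the class allow for as much. Tried on this step: 28.3 kcal/mol expected, 28.2 kcal/mol found at B3LYP-D3(BJ)/def2-TZVP: off by 0.1 kcal/mol, inside the allowance.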